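`CC(=O)OCC[C@@:9]1(F)[N:8]=[N:4]1`

Start at C9. This carbon carries a fluorine, both ring nitrogens and a side chain: two methylene groups, then the oxygen of an acetate ester. The ring is three-membered, made of one carbon and two nitrogens joined by a double bond. The ester group sits at the far end of the chain and is drawn alike on both sides of the equation: `CC(=O)OCC[C@@:9]1(F)[N:8]=[N:4]1>>CC(=O)OCC[C:9]F.[N:8]#[N:4]`. The step drawn here, read from left to right, is a loss of dinitrogen from a diazirine to a carbene.

Reading the drawing, C9-N8 and C9-N4 both break. N8-N4 is drawn double in the ring and triple in the departing molecule. C9 ends up with two bonds, one to fluorine and one to the chain.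

The saddle point and the minima on both sides were optimised at B3LYP-D3(BJ)/def2-SVP, and every other level here is a single point on those geometries. What does each of those levels do to the barrier? How high is the barrier at each one? And what lies between the two sides of the equation?

Unless something else is named, an energy here is an electronic energy at B3LYP-D3(BJ)/def2-SVP in the gas phase, and a barrier is counted from the reactant at its lowest located minimum. Take the dispersion term to begin with: at B3LYP-D3(BJ)/def2-SVP, in electronic energy, the D3(BJ) dispersion term moves the barrier, counted from the reactant at its lowest located minimum, by 0.2 kcal/mol, which counts as about the same. Now another functional on the same basis set: in electronic energy in the gas phase, the change from B3LYP-D3(BJ)/def2-SVP to PBE0-D3(BJ)/def2-SVP//B3LYP-D3(BJ)/def2-SVP raises the barrier, counted from the reactant at its lowest located minimum, by 6.2 kcal/mol. That functional with the other basis set comes next: in electronic energy in the gas phase, the change from B3LYP-D3(BJ)/def2-SVP to PBE0-D3(BJ)/def2-TZVP//B3LYP-D3(BJ)/def2-SVP raises the barrier, counted from the reactant at its lowest located minimum, by 1.2 kcal/mol. Two further functionals remain on that basis set. For the one from the Minnesota family, in electronic energy in the gas phase, the change from B3LYP-D3(BJ)/def2-SVP to M06-2X/def2-TZVP//B3LYP-D3(BJ)/def2-SVP raises the barrier, counted from the reactant at its lowest located minimum, by 2.6 kcal/mol. For the final level, in electronic energy in the gas phase, the change from B3LYP-D3(BJ)/def2-SVP to ωB97M-V/def2-TZVP//B3LYP-D3(BJ)/def2-SVP moves the barrier, counted from the reactant at its lowest located minimum, by 0.5 kcal/mol, which counts as about the same.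

Now the heights themselves, in the same order. Reaching the saddle point from the ring costs the molecule a barrier of 35.9 kcal/mol in electronic energy above the reactant at its lowest located minimum at B3LYP-D3(BJ)/def2-SVP in the gas phase. Leaving out the dispersion term, the calculation gives a barrier of 35.7 kcal/mol in electronic energy above the reactant at its lowest located minimum at B3LYP/def2-SVP//B3LYP-D3(BJ)/def2-SVP in the gas phase. The next level in line has a barrier of 42.1 kcal/mol in electronic energy above the reactant at its lowest located minimum at PBE0-D3(BJ)/def2-SVP//B3LYP-D3(BJ)/def2-SVP in the gas phase. After it stands a barrier of 37.1 kcal/mol in electronic energy above the reactant at its lowest located minimum at PBE0-D3(BJ)/def2-TZVP//B3LYP-D3(BJ)/def2-SVP in the gas phase. Then comes a barrier of 38.5 kcal/mol in electronic energy above the reactant at its lowest located minimum at M06-2X/def2-TZVP//B3LYP-D3(BJ)/def2-SVP in the gas phase. The series closes with a barrier of 36.4 kcal/mol in electronic energy above the reactant at its lowest located minimum at ωB97M-V/def2-TZVP//B3LYP-D3(BJ)/def2-SVP in the gas phase.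

The ring compound stands on one side of the equation, the carbene and dinitrogen on the other. Between them, the step carries a 14.9 kcal/mol reaction energy in electronic energy between the separate, relaxed molecules of the two sides at B3LYP-D3(BJ)/def2-SVP in the gas phase. Leaving out the dispersion term brings an 11.6 kcal/mol reaction energy in electronic energy between the separate, relaxed molecules of the two sides at B3LYP/def2-SVP//B3LYP-D3(BJ)/def2-SVP in the gas phase. The next level in line has a 23.6 kcal/mol reaction energy in electronic energy between the separate, relaxed molecules of the two sides at PBE0-D3(BJ)/def2-SVP//B3LYP-D3(BJ)/def2-SVP in the gas phase. After it stands a 17.1 kcal/mol reaction energy in electronic energy between the separate, relaxed molecules of the two sides at PBE0-D3(BJ)/def2-TZVP//B3LYP-D3(BJ)/def2-SVP in the gas phase. Then comes a 10.8 kcal/mol reaction energy in electronic energy between the separate, relaxed molecules of the two sides at M06-2X/def2-TZVP//B3LYP-D3(BJ)/def2-SVP in the gas phase. The series closes with an 8.0 kcal/mol reaction energy in electronic energy between the separate, relaxed molecules of the two sides at ωB97M-V/def2-TZVP//B3LYP-D3(BJ)/def2-SVP in the gas phase.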